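Two bonds have to be made in `CC[C:3]#[N+:8][O-:6].CCO[C:4](C)=[CH2:7]>>CCO[C@@:4]1(C)[O:6][N:8]=[C:3](CC)[CH2:7]1`: C3-C7 and O6-C4. The step drawn here, read from left to right, is a 1,3-dipolar cycloaddition of a nitrile oxide to an alkene. No connection between atoms is lost in the drawing. In `CC[C:3]#[N+:8][O-:6]`, C3 carries the ethyl group and is triply bonded to N8, which bears the formal positive charge, while O6, bonded to N8, bears the formal negative charge. In `CCO[C:4](C)=[CH2:7]`, C4 carries the methyl group and the ethoxy group, and it is double-bonded to C7, the methylene end. The drawing pairs C3 with C7 and O6 with C4. C7-C4 drops to a single bond. C3-N8 is drawn triple on the left of the arrow and double on the right, and N8-O6 stands as a single bond on both sides. The atoms O6, N8, C3, C7 and C4 make up the five-membered ring of `CCO[C@:4]1(C)[CH2:7][C:3](CC)=[N:8][O:6]1`, in which neither formal charge remains. In that ring C4 holds two oxygens, O6 and the ethoxy oxygen, along with the methyl group, and C3 holds the ethyl group. The drawing alone leaves open how high the pass between these structures lies, where on the path the pass is reached, and in what sequence the two new bonds arise.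

From here on, energies are given in electronic energy at B3LYP-D3(BJ)/def2-SVP in the gas phase and a barrier is counted from the complex of the two partners, unless something else is named. The charges are IAO charges and the bond orders are of Wiberg's kind, in the IAO basis.

Where does the transition state lie? The transition state is reached at 23% of the stretch of the path in which the bonds change. For C3-C7 and O6-C4, 23% into the stretch of the path in which the bonds change, the electronic energy at B3LYP-D3(BJ)/def2-SVP in the gas phase stands at 14.9 kcal/mol above the complex of the two partners; C3-C7 is 2.20 Å long (bond order 0.29), O6-C4 is 2.61 Å long (0.13).

How high is the pass? The calculation gives a barrier of 14.9 kcal/mol above the complex of the two partners, in electronic energy at B3LYP-D3(BJ)/def2-SVP in the gas phase. Beside that barrier comes a barrier of 18.0 kcal/mol above the complex of the two partners, in electronic energy at ωB97M-V/def2-TZVP//B3LYP-D3(BJ)/def2-SVP in the gas phase.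

How far have the two forming bonds come at the transition state? The two forming bonds have made 22% of their change in bond order at the transition state, on average: by that measure (under 40% early, over 60% late) it is early; where it lies on the way, in per cent of the stretch, is another measure.

Do C3-C7 and O6-C4 change together or one after the other? Along the path C3-C7 changes before O6-C4. C3-C7 has made half of its change by 34% of the stretch of the path in which the bonds change, and O6-C4 has made half of its change by 63% of that stretch. Along the path the bonds change in one stage.

Turning again to C3-C7 and O6-C4, 99% into the stretch of the path in which the bonds change, the electronic energy at B3LYP-D3(BJ)/def2-SVP in the gas phase stands at 35.0 kcal/mol below the complex of the two partners; C3-C7 is 1.52 Å long (bond order 0.99), O6-C4 is 1.58 Å long (0.81). In the calculation, the path goes on beyond the point at 99% of that stretch: the energy there is still 5.1 kcal/mol above the minimum at the product end of the path. For the whole step the calculation finds a reaction energy of -40.1 kcal/mol between the minima at the two ends of the path, in electronic energy at B3LYP-D3(BJ)/def2-SVP in the gas phase. This step's reaction energy is better taken from ωB97M-V/def2-TZVP, which on the same geometries gives -49.1 kcal/mol.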